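`C[C:4]#[N+:10][CH-:2]/[CH:1]=[C:9](/c1cccc(F)c1)[CH3:7]`

The bonds to be made and broken are H7-C4 and H7-C7, in the reaction as drawn: `C[C:4]#[N+:10][CH-:2]/[CH:1]=[C:9](/c1cccc(F)c1)[CH3:7]>>C/[CH:4]=[N:10]/[CH:2]=[CH:1]\[C:9](c1cccc(F)c1)=[CH2:7]`. The step drawn here, read from left to right, is a [1,6] shift of hydrogen from a methyl group, cis to the dipole on the far carbon of the vinyl group, to the nitrile carbon of a C-vinyl nitrile ylide, giving a 2-azatriene. On the left stands the nitrile ylide. C4 carries a methyl group and a triple bond to N10; N10 bears a formal positive charge, and C2, its other neighbour, bears a formal negative charge and one hydrogen. C2 is joined to C1 by a single bond, and C1 is joined to C9 by a double bond. C9 carries a meta-fluorophenyl group and the methyl carbon C7, which holds three hydrogens, H7 among them. On the right stands a neutral isomer with no formal charges. H7-C4 is the new bond: C4 now has its methyl group, the former H7 and a double bond to N10. H7-C7 is gone, leaving C7 a terminal methylene carbon with two hydrogens. C7-C9 rises to a double bond. C1-C2 rises to a double bond. C9-C1 drops to a single bond. The two levels differ in how the energy is computed, not in the structures: the geometries are those of B3LYP-D3(BJ)/def2-SVP; the energies are electronic, in the gas phase; by reaction energy is meant the difference between the reactant and the product, each at its lowest located minimum. This step's reaction energy is -18.5 kcal/mol at B3LYP-D3(BJ)/def2-SVP and -25.7 kcal/mol at ωB97M-V/def2-TZVP, a shift of -7.2 kcal/mol. Over 166 counted steps of this class, the shift has a median of -4.0 kcal/mol, eight of ten from -5.5 kcal/mol to -2.6 kcal/mol; this step, one of those counted, lies under that span. On a further step of the class, take 4.0 kcal/mol off the value at B3LYP-D3(BJ)/def2-SVP, and the result estimates that step's reaction energy at ωB97M-V/def2-TZVP, usually to within 1.5 kcal/mol, as far as that span reaches from the median; it is the shift's spread that the margin measures: how near either level comes to the true value is another matter. Worked on this step, -18.5 kcal/mol less 4.0 kcal/mol makes -22.5 kcal/mol; the calculation at ωB97M-V/def2-TZVP has -25.7 kcal/mol; the two values lie 3.2 kcal/mol apart, outside the margin; if the 4.0 kcal/mol is left out, the gap comes to 7.2 kcal/mol.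

How often such an estimate holds was counted on some computed cases of the class; for further cases it may hold less often.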